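What sits on the reacting atoms? The reaction as drawn is `[BH3-:4][NH3+:1].COC[C:8](c1ccncc1)=[O:7]>>[BH2:4][NH2:1].COC[C@@H:8](c1ccncc1)[OH:7]`. B4 and N1 belong to `[BH3-:4][NH3+:1]`, with H4 on B4 and H1 on N1. C8 and O7 form the carbonyl group of `COC[C:8](=[O:7])c1ccncc1`, and C8 also carries a methoxymethyl group and a 4-pyridyl ring. The second member, `COC[C:8](=[O:7])C1OCCO1`, has a 1,3-dioxolan-2-yl group on C8 in place of that ring. The change sits directly on an atom that gains a bond. In both members, B4-H4 and H1-N1 break, while H4-C8 and H1-O7 form.

What should such a change do to the barrier? The forecaster reasoned that the 4-pyridyl ring would stabilize the starting ketone through conjugation, and that this conjugation would be largely sacrificed as C8 pyramidalized. It reasoned that this loss would raise the barrier and that the pull of the ring nitrogen would offset it only in part. The forecaster expected no such loss from the saturated 1,3-dioxolan-2-yl group. It expected the two ring oxygens to draw density from C8 and make C8 more electrophilic. It thought one ring oxygen might add a small stabilization near the reacting atoms. The forecaster concluded that the 1,3-dioxolan-2-yl member would have the lower barrier, and it guessed a size for the gap.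

Unless something else is named, an energy here is an electronic energy at ωB97M-V/def2-TZVP on geometries from B3LYP-D3(BJ)/def2-SVP in the gas phase, and a barrier is counted from the separated molecules. On the order of the two members, the blind forecast that the 1,3-dioxolan-2-yl member would have the lower barrier holds: the barrier in electronic energy above the separated molecules at ωB97M-V/def2-TZVP//B3LYP-D3(BJ)/def2-SVP in the gas phase for the 1,3-dioxolan-2-yl member, -0.5 kcal/mol, is lower than that for the 4-pyridyl member, 5.4 kcal/mol. The blind forecast of 2.5 kcal/mol for the gap by which the 1,3-dioxolan-2-yl member would lie below the other, both barriers taken in electronic energy above the separated molecules at ωB97M-V/def2-TZVP//B3LYP-D3(BJ)/def2-SVP in the gas phase, came out 3.4 kcal/mol too small. How large is the effect, then? The barrier in electronic energy above the separated molecules at ωB97M-V/def2-TZVP//B3LYP-D3(BJ)/def2-SVP in the gas phase of the 1,3-dioxolan-2-yl member lies 5.9 kcal/mol below that of the 4-pyridyl member.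

What has to be known next is the state of the bonds at each saddle point. The charges are IAO charges and the bond orders are of Wiberg's kind, in the IAO basis, at B3LYP-D3(BJ)/def2-SVP. The transition state is early in both members.

The group stands on C8, and the question there is how far H4 has travelled. B4-H4 and H4-C8 are about equally far along at the transition state of the 4-pyridyl member. How does the transfer of H4 stand against the arrival of H1 at O7? At the transition state of the 4-pyridyl member, H1-O7 is less advanced than B4-H4, and at the transition state of the 1,3-dioxolan-2-yl member, H1-O7 is less advanced than B4-H4. And against the departure of H1 from N1? At the transition state of the 4-pyridyl member, H1-N1 is less advanced than B4-H4, and at the transition state of the 1,3-dioxolan-2-yl member, B4-H4 is further along than H1-N1. What of the two bonds at H1 themselves? At the transition state of the 4-pyridyl member, H1-O7 and H1-N1 are about equally far along, and H1-O7 and H1-N1 are about equally far along at the transition state of the 1,3-dioxolan-2-yl member.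

Can anything else at the saddle point tell the members apart? The two members are about the same in the mean share of their change in bond order that the four forming and breaking bonds have made, the charge on H1, the charge on N1, the charge on B4, the charge on H4, the charge on C8 and the synchronicity, all at the transition state. At O7 the two members show a charge of -0.55 e on O7 at the transition state of the 4-pyridyl member and a charge of -0.57 e on O7 at the transition state of the 1,3-dioxolan-2-yl member.

Where does the step end? The reaction energy in electronic energy between the separate, relaxed molecules of the two sides at ωB97M-V/def2-TZVP//B3LYP-D3(BJ)/def2-SVP in the gas phase for the 1,3-dioxolan-2-yl member, -27.6 kcal/mol, is lower than that for the 4-pyridyl member, -24.8 kcal/mol.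

What does the level of the geometries give for the two barriers? The barrier in electronic energy above the separated molecules at B3LYP-D3(BJ)/def2-SVP in the gas phase for the 1,3-dioxolan-2-yl member, -6.3 kcal/mol, is lower than that for the 4-pyridyl member, 0.1 kcal/mol.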